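Reading `C/[N+:9]([CH2-:3])=[CH:5]\C#N.C1CC1[CH:7]=[CH2:2]>>C[N:9]1[CH2:3][CH2:2][C@H:7](C2CC2)[C@H:5]1C#N` for the groups at the reacting atoms: C5 carries a cyano group, N9 a methyl group, C7 a cyclopropyl ring, and C3 and C2 carry only hydrogens. The step drawn here, read from left to right, is a 1,3-dipolar cycloaddition of an azomethine ylide to an alkene.

The ylide is `C/[N+:9]([CH2-:3])=[CH:5]\C#N`. Its three-atom unit runs C3, N9, C5. C3 is a methylene end with a formal minus charge, N9 has the formal plus charge, and N9 is drawn with a double bond to C5, the carbon with one hydrogen and the cyano group. The methyl group is the third substituent on N9 and stands outside the chain of reacting atoms. The alkene is `C1CC1[CH:7]=[CH2:2]`, vinylcyclopropane. C7 is its inner alkene carbon, with one hydrogen and the cyclopropyl ring, and C2 is its terminal methylene. The cyclopropyl ring has three carbons and is drawn intact on both sides of the arrow, and the cyano group is drawn intact as well.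

Now the pairing of the ends. C3 bonds to C2 and C5 bonds to C7, so the methylene end of the ylide meets the terminal carbon of the alkene, and the carbon with the cyano group meets the carbon with the cyclopropyl ring. Two bonds form in the same step, C5-C7 and C3-C2, and C7-C2 drops to a single bond.

The product, `C[N:9]1[CH2:3][CH2:2][C@H:7](C2CC2)[C@H:5]1C#N`, has a new five-membered ring of one nitrogen and four carbons, and it carries no formal charges. N9 now has three single bonds, C3 and C2 are ring methylenes, C5 bears a hydrogen and the cyano group, C7 bears a hydrogen and the cyclopropyl ring, and C5 and C7 are stereocentres as drawn. The computed transition state for this step is the exo one.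

Barriers from the complex of the two partners, in electronic energy, in the gas phase, on geometries optimised at B3LYP-D3(BJ)/def2-SVP. From the separated molecules this step's barrier at B3LYP-D3(BJ)/def2-SVP reads -1.4 kcal/mol: the minus sign means that the saddle point lies below them; they first bind to a complex 6.4 kcal/mol below them, and from that complex the barriers here are counted. Keep basis-set superposition in mind: with a double-zeta basis, partners that sit close use each other's basis functions, so the complex and the saddle point both come out a few kcal/mol too low relative to the separated molecules. The barrier of this step: 5.0 kcal/mol at B3LYP-D3(BJ)/def2-SVP; 6.8 kcal/mol at B3LYP-D3(BJ)/def2-TZVP; the move, +1.8 kcal/mol. Eight of ten of the 308 steps of its class computed alike show a move between +0.8 kcal/mol and +1.9 kcal/mol, with a median of +1.4 kcal/mol: this step lies inside that span. For a next step of this class computed alike: add the class's median to the barrier at B3LYP-D3(BJ)/def2-SVP and allow for 0.6 kcal/mol: in eight of ten or more of these steps the sum lay that near the barrier at B3LYP-D3(BJ)/def2-TZVP. For this step too the sum came within the allowance: 6.4 kcal/mol, 0.4 kcal/mol from its barrier at B3LYP-D3(BJ)/def2-TZVP; taken as it is, the barrier at B3LYP-D3(BJ)/def2-SVP misses that at B3LYP-D3(BJ)/def2-TZVP by 1.8 kcal/mol; this step is one of the 308 steps counted.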